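What the forecaster could see: the drawn reaction, the bonds that change, the level and the medium. What it could not see: any number from the calculation. The drawn reaction is `COC[NH2+:5][BH3-:8].Fc1cc(F)cc([N:6]=[CH2:4])c1>>COC[NH:5][BH2:8].Fc1cc(F)cc([NH:6][CH3:4])c1`. The step drawn here, read from left to right, is a transfer of two hydrogens from an amine borane to an imine. Partner A is `[BH3-:8][NH2+:5]COC`, which bears N5, H8, H5 and B8, and partner B is `[CH2:4]=[N:6]c1cc(F)cc(F)c1`, which bears C4 and N6.

Reading the drawing first. In partner A, N5 carries the formal plus charge and B8 the formal minus charge, and the two atoms are joined. N5 holds two hydrogens, H5 among them, along with a methoxymethyl group. B8 holds three hydrogens, H8 among them. In partner B, C4 is a methylene end, double-bonded to N6, and N6 sits on a phenyl ring with fluorines at both meta positions. H8 moves from B8 to C4, and H5 moves from N5 to N6. Two bonds form, H5-N6 and H8-C4, and two break, H5-N5 and B8-H8. C4-N6 drops to a single bond.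

The forecaster pictured a hydride going from B8 to C4 and a proton going from N5 to N6 in one cyclic motion. It reasoned that the two fluorines on the ring should make C4 a better hydride acceptor. It argued that N6 would stay an adequate proton acceptor. It reasoned that the oxygen of the methoxymethyl group should make the proton on N5 somewhat more acidic. The forecaster judged that bringing two molecules together would add an entropic cost on top of a moderate electronic barrier. It inferred a figure for the barrier from that sum. Hydride transfer was expected to lead, with the proton transfer lagging. The forecaster expected B8-H8 to be stretched beyond its resting length with H8-C4 still long. It guessed a length for each of those two bonds. The forecaster reasoned that the imine should pull the transition state somewhat earlier along the hydride coordinate. It judged that the combined motion would still put the transition state near the middle of the path.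

Now the calculation, which locates a saddle point with a single imaginary frequency of 839i cm-1. Along the path the bonds change in one stage.

Next, the climb. Unless something else is named, barriers are counted from the separated molecules and given in free energy (harmonic, 1 M), in the gas phase, at ωB97M-V/def2-TZVP//B3LYP-D3(BJ)/def2-SVP. Keeping the structures of the saddle point and of the minima on both sides as B3LYP-D3(BJ)/def2-SVP gave them, the barrier in free energy (harmonic, 1 M) above the separated molecules in the gas phase is 8.8 kcal/mol at B3LYP-D3(BJ)/def2-SVP, 6.1 kcal/mol at PBE0-D3(BJ)/def2-SVP, 11.4 kcal/mol at PBE0-D3(BJ)/def2-TZVP, 16.9 kcal/mol at ωB97X-D/def2-TZVP and 18.8 kcal/mol at ωB97M-V/def2-TZVP. The blind forecast of 24.0 kcal/mol for the barrier in free energy (harmonic, 1 M) above the separated molecules at ωB97M-V/def2-TZVP//B3LYP-D3(BJ)/def2-SVP in the gas phase turned out 5.2 kcal/mol too high. Across the whole step the calculation gives a reaction energy of -34.2 kcal/mol in free energy (harmonic, 1 M) between the separate, relaxed molecules of the two sides at ωB97M-V/def2-TZVP//B3LYP-D3(BJ)/def2-SVP in the gas phase.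

Among the frontier orbitals, the gap from the HOMO of partner A to the LUMO of partner B at B3LYP-D3(BJ)/def2-SVP, 5.7 eV, is smaller than the gap from the HOMO of partner B to the LUMO of partner A at B3LYP-D3(BJ)/def2-SVP, 7.6 eV. For the cost of reaching the saddle geometry, the electronic distortion energy of partner A at B3LYP-D3(BJ)/def2-SVP in the gas phase, 20.1 kcal/mol, is larger than that of partner B, 10.1 kcal/mol. Next comes an electronic interaction energy of -31.9 kcal/mol between the two distorted partners at the transition state at B3LYP-D3(BJ)/def2-SVP in the gas phase.

Bond orders are Wiberg bond orders in the IAO basis and charges are IAO charges, at B3LYP-D3(BJ)/def2-SVP. Between the partners, partner A has given up 0.24 e of charge at the transition state and partner B has taken up 0.24 e of charge at the transition state.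

Now the bonds themselves, starting at boron. The boron side has B8-H8 at 1.23 Å at the reactant end of the path and B8-H8 at 1.38 Å at the transition state. The forecast of 1.38 Å for B8-H8 turned out exactly right, which counts as a hit. The carbon side has H8-C4 at 1.10 Å at the product end of the path and H8-C4 at 1.41 Å at the transition state. The forecast of 1.45 Å for H8-C4 turned out 0.04 Å too long, which counts as a hit. Around H5, the path starts from H5-N5 at 1.04 Å at the reactant end of the path. The saddle point has H5-N5 at 1.16 Å at the transition state and H5-N6 at 1.48 Å. Along the path H5-N6 and H5-N5 change together.

How far have the bonds come? B8-H8 stands at 47% of its change in bond order at the transition state, and H8-C4 stands at 44% of its change in bond order. Around H5, H5-N5 stands at 25% of its change in bond order, and H5-N6 stands at 25% of its change in bond order. Over all four, the four forming and breaking bonds have made 35% of their change in bond order on average. On the look of the saddle point, the blind forecast that the transition state would be central does not hold: the transition state is early.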